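`N#CC[N:9]=[N+:8]=[N-:4].CC/[CH:6]=[CH:2]/C`

I start with the bonds. N9-C2 forms. N4-C6 forms. Nothing is marked as breaking. The azide is `N#CC[N:9]=[N+:8]=[N-:4]`, the alkene is `CC/[CH:6]=[CH:2]/C`, and the product is `CC[C@@H:6]1[N:4]=[N:8][N:9](CC#N)[C@H:2]1C`.

I read the azide. N9 carries the methylene group that bears the cyano group. N8 sits in the middle with a formal positive charge. N4 is the terminal nitrogen with a formal negative charge. I read the alkene. C2 bears the methyl group, C6 bears the ethyl group. The substituted nitrogen goes to the methyl-bearing carbon, the terminal nitrogen to the ethyl-bearing carbon.

What becomes of the multiple bonds? C2-C6 drops to a single bond. N9-N8 drops to a single bond as well. N8 and N4 stay doubly bonded in the drawing, and both formal charges are gone. The product is a ring of five atoms as drawn.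

At the saddle point the reacting atoms N9, N8, N4, C6 and C2 form a ring of five atoms. I commit to that shape and move on.

Now I need an energy, and an energy needs a convention. I fix it once: what follows is electronic energy at B3LYP-D3(BJ)/def2-SVP in the gas phase wherever nothing else is named, with each barrier counted from the separated molecules. The saddle point and the minima on both sides were optimised at that level. Every other level is a single point on those geometries.

How high is the climb at the geometry's own level? The calculation finds a 12.0 kcal/mol barrier in electronic energy above the separated molecules at B3LYP-D3(BJ)/def2-SVP in the gas phase. What comes back on the product side? It is a reaction energy of -33.3 kcal/mol in electronic energy between the separate, relaxed molecules of the two sides at B3LYP-D3(BJ)/def2-SVP in the gas phase.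

What does the same step look like with the dispersion term left out? That gives a 19.7 kcal/mol barrier in electronic energy above the separated molecules at B3LYP/def2-SVP//B3LYP-D3(BJ)/def2-SVP in the gas phase. As for the term itself, at B3LYP-D3(BJ)/def2-SVP, in electronic energy, the D3(BJ) dispersion term lowers the barrier, counted from the separated molecules, by 7.7 kcal/mol.

Next I keep the dispersion term and change the basis set. On the same geometries I get a 15.9 kcal/mol barrier in electronic energy above the separated molecules at B3LYP-D3(BJ)/def2-TZVP//B3LYP-D3(BJ)/def2-SVP in the gas phase. For the shift, set against B3LYP-D3(BJ)/def2-SVP, B3LYP-D3(BJ)/def2-TZVP//B3LYP-D3(BJ)/def2-SVP raises the barrier, counted from the separated molecules, by 3.9 kcal/mol, both in electronic energy in the gas phase.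

Now the next name in the series. I find a 17.4 kcal/mol barrier in electronic energy above the separated molecules at M06-2X/6-311+G(d,p)//B3LYP-D3(BJ)/def2-SVP in the gas phase. Here, set against B3LYP-D3(BJ)/def2-SVP, M06-2X/6-311+G(d,p)//B3LYP-D3(BJ)/def2-SVP raises the barrier, counted from the separated molecules, by 5.3 kcal/mol, both in electronic energy in the gas phase. The reaction side comes out as a reaction energy of -37.4 kcal/mol in electronic energy between the separate, relaxed molecules of the two sides at M06-2X/6-311+G(d,p)//B3LYP-D3(BJ)/def2-SVP in the gas phase.

Its partner with the other basis set comes next. The result is a 21.1 kcal/mol barrier in electronic energy above the separated molecules at M06-2X/def2-TZVP//B3LYP-D3(BJ)/def2-SVP in the gas phase. In this case, set against B3LYP-D3(BJ)/def2-SVP, M06-2X/def2-TZVP//B3LYP-D3(BJ)/def2-SVP raises the barrier, counted from the separated molecules, by 9.1 kcal/mol, both in electronic energy in the gas phase.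

One level remains. It has a 17.2 kcal/mol barrier in electronic energy above the separated molecules at ωB97X-D/6-311+G(d,p)//B3LYP-D3(BJ)/def2-SVP in the gas phase. And the shift: set against B3LYP-D3(BJ)/def2-SVP, ωB97X-D/6-311+G(d,p)//B3LYP-D3(BJ)/def2-SVP raises the barrier, counted from the separated molecules, by 5.1 kcal/mol, both in electronic energy in the gas phase.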